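`C[N+:9]([B-:8](F)(F)[CH2:6][C:3](c1cccnc1)=[CH2:1])=[CH2:4]`

Which bonds have to be made and broken? C1-C4 has to form and C6-B8 has to break in this reaction: `C[N+:9]([B-:8](F)(F)[CH2:6][C:3](c1cccnc1)=[CH2:1])=[CH2:4]>>C[N:9]([B:8](F)F)[CH2:4][CH2:1][C:3](c1cccnc1)=[CH2:6]`. The step drawn here, read from left to right, is a transfer of the allyl group from boron to the imine carbon within the adduct of an allylborane with an imine, over a ring of six, giving an aminoborane.

Now take the reactant apart with me. B8 carries a formal negative charge and has four neighbours: two fluorines, the methylene carbon C6 and N9. N9 carries a formal positive charge, bears a methyl group and is double-bonded to C4, a methylene end. What hangs on C6? You find C3, which carries a pyridine ring, attached through the ring carbon meta to the ring nitrogen, and which is double-bonded to C1, the other methylene end. Follow the chain of atoms and you pass from C1 through C3, C6, B8 and N9 to C4: its two ends are the atoms that have to meet.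

What becomes of the double bonds? N9-C4 drops to a single bond. C1-C3 drops to a single bond, and C3-C6 rises to a double bond. In the product, `[CH2:6]=[C:3]([CH2:1][CH2:4][N:9](C)[B:8](F)F)c1cccnc1`, the new C1-C4 bond links two methylene carbons, and C6 is now the methylene end on C3. N9 is neutral and bears the methyl group, C4 and B8, while B8 is neutral and has three neighbours: two fluorines and N9.

On geometries from B3LYP-D3(BJ)/def2-SVP throughout: electronic energies in the gas phase, with barriers from the reactant at its lowest located minimum. From M06-2X/def2-TZVP to ωB97M-V/def2-TZVP this step's barrier goes from 7.7 kcal/mol to 8.4 kcal/mol: by +0.7 kcal/mol. In its class 192 steps are computed alike, median move +0.9 kcal/mol; the middle eight tenths reach from +0.5 kcal/mol to +1.2 kcal/mol: this step lies inside that span. Take the barrier at M06-2X/def2-TZVP of a next step computed alike and add the median of its class; the barrier at ωB97M-V/def2-TZVP should lie within 0.4 kcal/mol of that: eight of ten or more of the counted steps lay inside. With nothing added this step's barriers at M06-2X/def2-TZVP and at ωB97M-V/def2-TZVP lie 0.7 kcal/mol apart; with the median added the sum reads 8.6 kcal/mol and misses by 0.2 kcal/mol: within the allowance. This step is one of the 192 steps counted.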